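Here is the step on the board for you today: `COc1c(C)cc(C)c(/[CH:7]=[C:4](\c2sccc2S(=O)(=O)Nc2onc(C)c2Cl)[O:2][CH2:5][CH:9]=[CH2:1])c1C>>COc1c(C)cc(C)c([C@H:7]([CH2:1][CH:9]=[CH2:5])[C:4](c2sccc2S(=O)(=O)Nc2onc(C)c2Cl)=[O:2])c1C`.

At first sight the forecaster thought of a concerted shift that would turn C4 into a ketone carbon. What happens here is a Claisen rearrangement of an allyl enol ether.

Read the drawing with me. In the reactant, O2 joins C4 to C5, and C1 is the far end of the allyl group. In the product, C1 is bonded to C7 and O2 is a ketone oxygen. C7 also carries an aryl ring with three methyl groups and a methoxy group. C4 carries a thiophene ring with a sulfonamide group.

How high should the barrier be? The forecaster reasoned that the substituents would lower it. The thienyl ring on C4 was thought to stabilise the partial positive charge at the carbonyl carbon and to weaken C5-O2. The forecaster argued that the aryl ring on C7 could delocalise enolate-like character at that carbon. Its two ortho substituents should twist it and limit that conjugation. They should also hamper the approach of C1 to C7. The forecaster expected relief around the enol ether to offset part of that penalty. The forecaster concluded that the lowering would outweigh what remained of it.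

And what should you picture at the transition state? The forecaster pictured a somewhat dissociative structure, with bond breaking ahead of bond formation. Donor and aryl stabilisation should loosen it further. The forecaster reasoned that C5-O2 would be stretched and that the hindered C7 would keep C1-C7 long.

Now turn to the calculation. Both energies and geometries are those of OrbMol v2, a neural network potential. The measure is gas-phase electronic energy, from the starting minimum.

How high is the barrier, then? The calculation gives a barrier of 35.4 kcal/mol. The blind forecast of 25.0 kcal/mol for the barrier lies 10.4 kcal/mol under the calculated value. The step comes with a -12.1 kcal/mol reaction energy, between the path's two minima. The path was traced from a single starting conformer.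

Now the bonds. Wiberg bond orders stem from GFN2-xTB. In the enol ether part, the saddle point has a C4-C7 bond order of 1.37 at the saddle and an O2-C4 bond order of 1.39. The allyl part carries a C9-C5 bond order of 1.40 and a C1-C9 bond order of 1.52. The two bonds drawn as changing outright show a C5-O2 bond order of 0.41 and a C1-C7 bond order of 0.33.

What about the lengths? The bond that breaks shows C5-O2 measuring 1.42 Å in the path's first minimum and a C5-O2 distance of 1.94 Å at the saddle. The guess of 2.05 Å for C5-O2 is 0.11 Å longer than the calculated value. The bond that forms shows a C1-C7 length of 1.54 Å in the path's last minimum and a C1-C7 distance of 2.23 Å at the saddle point. The forecast of 2.40 Å for C1-C7 is 0.17 Å longer than the calculated value. The potential imitates ωB97M-V with def2-TZVPD. To agree with DFT on like steps, the energy of the saddle point was lowered by three tenths of a kcal/mol.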